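What barrier does the calculation find for the step `CO[B:9](OC)[CH2:2]/[CH:5]=[CH:8]\C.FC(F)(F)[CH:4]=[O:1]>>CO[B:9](OC)[O:1][C@H:4](C(F)(F)F)[C@@H:8](C)[CH:5]=[CH2:2]`, and how far does that barrier change with its surroundings?

The bonds change in a ring of six reacting atoms, boat-shaped at the saddle point and running B9, C2, C5, C8, C4, O1 and back to B9. Every link of this ring is a bond that changes.

Take the two molecules as drawn. In the boron compound, B9 carries two methoxy groups and the methylene carbon C2, so boron has three neighbours and no formal charge. C2 is attached to C5, and C5 is double-bonded to C8, which bears a methyl group drawn cis to C2 across that double bond. The other molecule is an aldehyde: C4 carries a trifluoromethyl group and a hydrogen and is double-bonded to O1.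

What has to happen can be read from the product. O1 ends up on B9, so B9-O1 forms and C2-B9 breaks, and boron then has three oxygen neighbours. The new carbon-carbon bond is C8-C4, so C8-C4 forms at the carbon that bears the methyl group, two bonds away from C2. The double bond of the boron compound therefore shifts: C8-C5 drops to a single bond and C5-C2 rises to a double bond, which leaves C2 as the methylene end of a terminal vinyl group. O1-C4 drops to a single bond. C4 and C8 each carry four different groups in the product, so two adjacent stereocentres appear. Outside the ring, the methoxy, methyl and trifluoromethyl groups keep their bonds. In all, two bonds form, one breaks and three change order. All six changes belong to this one step.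

Energies are electronic, at B3LYP-D3(BJ)/def2-SVP; the barrier is counted from the complex of the two partners; each number in a solvent rests on single points at the gas-phase geometries and is set against the gas phase; 0.5 kcal/mol or less counts as about the same.

For this step the calculation gives a barrier of 9.9 kcal/mol in the gas phase.

Acetonitrile lowers the barrier by 0.3 kcal/mol in the conductor-like model and lowers it by 0.1 kcal/mol in SMD: both count as about the same as in the gas phase.

Toluene lowers the barrier by 0.1 kcal/mol in the conductor-like model and raises it by 0.1 kcal/mol in SMD: both count as about the same as in the gas phase.

Acetonitrile and toluene leave the barrier about where the other does, 0.2 kcal/mol apart, both in the conductor-like model.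

Charges are IAO charges.

The labelled atoms are, as drawn, O1, C2, C4, C5, C8 and B9: at them C8-C4 and B9-O1 form, C2-B9 breaks, C5-C2 rises to a double bond, and C8-C5 and O1-C4 each drop to a single bond.

Signs aside, the labelled atoms bear 0.22 e less charge at the transition state than at the reactant end of the path.

Take 100 steps computed alike whose labelled atoms bear over 0.10 e less charge, signs aside, at the transition state: acetonitrile in the conductor-like model lowers the barrier in 31 of them, leaves it about the same in 38 and raises it in 31; this step is among the 38 with about the same barrier; in SMD acetonitrile leaves this step's barrier about the same.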